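`COC(=O)Oc1ccc([C:5]#[N+:2][S-:8])cc1.Br[C:9]#[CH:7]`

How high is the barrier of this ring formation, and what else changes when I swap the group at the far end of the benzene ring?

Take that one position first. It is the ring carbon opposite the carbon that carries the chain C5, N2, S8, and five groups are tried there: methoxycarbonyloxy, formyl, propanoyl, trifluoroacetyl and cyclopropyl. Methoxycarbonyloxy gives `COC(=O)Oc1ccc(C#[N+][S-])cc1`, cyclopropyl gives `[S-][N+]#Cc1ccc(C2CC2)cc1`, and every compound of the series meets the same second molecule, `C#CBr`.

Now look at what all five share. Written out for methoxycarbonyloxy, the reaction is `COC(=O)Oc1ccc([C:5]#[N+:2][S-:8])cc1.Br[C:9]#[CH:7]>>COC(=O)Oc1ccc(-[c:5]2[n:2][s:8][cH:7][c:9]2Br)cc1`. In each compound, C5, N2 and S8 form a chain with a triple bond between C5 and N2, a positive formal charge on N2 and a negative one on S8. The second molecule brings the triple bond C9-C7, with bromine on C9 and hydrogen on C7. Two new bonds form, C5-C9 and S8-C7, and nothing breaks as drawn. The triple bonds C5-N2 and C9-C7 end up as bonds of the new ring. Each product carries a five-membered ring of one nitrogen, one sulfur and three carbons, and the bromine stays on that ring.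

What differs lies outside the reacting atoms. The benzene ring stands between each group and C5. As drawn, the five groups fall into three sets, according to the atom that joins them to the benzene ring. In formyl, `O=Cc1ccc(C#[N+][S-])cc1`, propanoyl, `CCC(=O)c1ccc(C#[N+][S-])cc1`, and trifluoroacetyl, `O=C(c1ccc(C#[N+][S-])cc1)C(F)(F)F`, that atom is a carbonyl carbon, and these three differ in what else it bears: a hydrogen, an ethyl group or a trifluoromethyl group. In methoxycarbonyloxy it is an oxygen, which in turn is bonded to a carbonyl carbon. In cyclopropyl it is a carbon of a three-membered ring.

Two questions are open now. How high is the barrier for each compound? And which other quantities can we set beside those barriers?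

A word on the numbers before we begin: energies are given in electronic energy at ωB97M-V/def2-TZVP//B3LYP-D3(BJ)/def2-SVP in the gas phase, unless something else is named, and a barrier is counted from the separated molecules. Start with the oxygen-linked group and one of the carbonyl-linked groups: the barrier in electronic energy above the separated molecules at ωB97M-V/def2-TZVP//B3LYP-D3(BJ)/def2-SVP in the gas phase for the methoxycarbonyloxy member, 11.2 kcal/mol, and that for the formyl member, 10.9 kcal/mol, are about the same. Among the other two carbonyl-linked groups, the barrier in electronic energy above the separated molecules at ωB97M-V/def2-TZVP//B3LYP-D3(BJ)/def2-SVP in the gas phase for the trifluoroacetyl member, 10.8 kcal/mol, is lower than that for the propanoyl member, 12.2 kcal/mol. The cyclopropyl compound stands at a barrier for the cyclopropyl member of 11.2 kcal/mol in electronic energy above the separated molecules at ωB97M-V/def2-TZVP//B3LYP-D3(BJ)/def2-SVP in the gas phase. Over the whole series the calculation gives a range of 1.4 kcal/mol between the lowest and the highest value of the barrier in electronic energy above the separated molecules at ωB97M-V/def2-TZVP//B3LYP-D3(BJ)/def2-SVP in the gas phase in the series.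

What about the energy of the whole reaction? For the methoxycarbonyloxy compound we have a reaction energy for the methoxycarbonyloxy member of -90.6 kcal/mol in electronic energy between the separate, relaxed molecules of the two sides at ωB97M-V/def2-TZVP//B3LYP-D3(BJ)/def2-SVP in the gas phase. Turning to the carbonyl-linked groups, there is a reaction energy for the formyl member of -91.4 kcal/mol in electronic energy between the separate, relaxed molecules of the two sides at ωB97M-V/def2-TZVP//B3LYP-D3(BJ)/def2-SVP in the gas phase. Next to it stands a reaction energy for the propanoyl member of -90.9 kcal/mol in electronic energy between the separate, relaxed molecules of the two sides at ωB97M-V/def2-TZVP//B3LYP-D3(BJ)/def2-SVP in the gas phase. The third of that set has a reaction energy for the trifluoroacetyl member of -92.1 kcal/mol in electronic energy between the separate, relaxed molecules of the two sides at ωB97M-V/def2-TZVP//B3LYP-D3(BJ)/def2-SVP in the gas phase. The cyclopropyl compound comes out with a reaction energy for the cyclopropyl member of -89.2 kcal/mol in electronic energy between the separate, relaxed molecules of the two sides at ωB97M-V/def2-TZVP//B3LYP-D3(BJ)/def2-SVP in the gas phase.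

Now we step inside the transition state, and one note comes with that: the bond orders are of Wiberg's kind, in the IAO basis and the charges are IAO charges, at B3LYP-D3(BJ)/def2-SVP. How far have the two new bonds come by that point? In the calculation, the transition state is early in all five members. C5-C9 stands at 17% of its change in bond order at the transition state of the methoxycarbonyloxy member, and S8-C7 stands at 20% of its change in bond order. Put as a comparison of the two bonds, at the transition state of the methoxycarbonyloxy member, S8-C7 and C5-C9 are about equally far along. Likewise, at the transition state of the formyl member, S8-C7 and C5-C9 are about equally far along, and at the transition state of the trifluoroacetyl member, S8-C7 and C5-C9 are about equally far along. For propanoyl, C5-C9 stands at 17% of its change in bond order at the transition state of the propanoyl member, and S8-C7 stands at 21% of its change in bond order. For cyclopropyl, C5-C9 stands at 17% of its change in bond order at the transition state of the cyclopropyl member, and S8-C7 stands at 21% of its change in bond order.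

One atom remains to look at: what charge does S8 carry as it meets C7? The optimised structures have a charge of 0.05 e on S8 at the transition state of the methoxycarbonyloxy member, a charge of 0.07 e on S8 at the transition state of the formyl member and a charge of 0.06 e on S8 at the transition state of the propanoyl member. Beside these stand a charge of 0.08 e on S8 at the transition state of the trifluoroacetyl member and a charge of 0.04 e on S8 at the transition state of the cyclopropyl member.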